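Bonds to make and break, read off the labels in `O=[C:4]1[CH2:9][C:5](c2ccccn2)=[C:7](Cl)[CH2:1][O:6]1>>O=[C:4]=[O:6].Cl[C:7]([C:5](c1ccccn1)=[CH2:9])=[CH2:1]`. As drawn, from left to right, this step is a retro-hetero-Diels-Alder loss of carbon dioxide from a 3,6-dihydro-2-pyranone to a diene.

All six ring bonds of the reactant change. Two bonds break: C9-C4 and C1-O6. No bond forms between atoms that start unbonded; what is made here is made on pairs of atoms that are already joined. C9-C5 rises to a double bond. C7-C1 rises to a double bond. O6-C4 rises to a double bond. C5-C7 drops to a single bond.

Now what those atoms carry. The reactant `O=[C:4]1[CH2:9][C:5](c2ccccn2)=[C:7](Cl)[CH2:1][O:6]1` is a six-membered ring of five carbons and one oxygen, O6. C4 is the carbonyl carbon: it bears a double-bonded oxygen outside the ring, and that oxygen keeps its double bond to C4. C4 is bonded to O6 and to C9, a methylene carbon with two hydrogens. C9 is bonded to C5, which bears a pyridine ring through the carbon next to the pyridine nitrogen. C5 is double-bonded to C7, which bears chlorine. C7 is bonded to C1, a second methylene carbon, and C1 is bonded to O6. No hydrogen changes its atom.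

The products are two separate molecules, with the oxygen-containing ring gone: `O=[C:4]=[O:6]`, carbon dioxide, where C4 now bears two double-bonded oxygens, one of them O6; and the diene `[CH2:1]=[C:7](Cl)[C:5](=[CH2:9])c1ccccn1`, with C1 and C9 as its methylene ends and the chlorine on C7 and the pyridine ring on C5 at its two inner carbons.

Counted from the reactant at its lowest located minimum; in this class one molecule passes through the saddle point; all at B3LYP-D3(BJ)/def2-SVP, geometries and harmonic frequencies too, as an ideal gas at 298.15 K and 1 atm. A Gibbs free energy of activation adds to the electronic barrier the changes in zero-point energy, thermal enthalpy and, times minus the temperature, entropy. A correction of -2.0 kcal/mol leads from 42.9 kcal/mol in electronic energy to 40.9 kcal/mol in free energy. Four in five of 491 counted reactions of the class show a correction from -2.9 kcal/mol to -1.4 kcal/mol, median -2.2 kcal/mol; here it lies inside that range. For a further reaction of the class: its electronic barrier less 2.2 kcal/mol, margin 0.8 kcal/mol: enough in at least four of five counted reactions. 42.9 kcal/mol less 2.2 kcal/mol leaves 40.7 kcal/mol; computed: 40.9 kcal/mol; the gap, 0.2 kcal/mol, lies inside the margin.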